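Both paths start from the same two molecules, `CC(C)/[CH:8]=[S+:9]/[O-:6]` and `[CH:7]#[C:3]c1cccc(Cl)c1`, and both end in a five-membered ring built from C8, S9, O6 and the two alkyne carbons. Either way, two new bonds form, C8-S9 drops to a single bond, and C3 and C7 end up joined by a double bond in the drawn product. Worth fixing the atoms in my head: C8 carries the isopropyl group and a hydrogen, O6 sits on S9, C3 is the alkyne carbon with the chlorophenyl ring, and C7 is the terminal one with its hydrogen.

The fork is just a question of which alkyne carbon goes to which end. On the substituted carbon at carbon path, C8-C3 and O6-C7 form: `CC(C)/[CH:8]=[S+:9]/[O-:6].Clc1cccc([C:3]#[CH:7])c1>>CC(C)[C@@H:8]1[S:9][O:6][CH:7]=[C:3]1c1cccc(Cl)c1`. The aryl-bearing ring carbon then sits next to C8, and C7 with its hydrogen is bonded to O6. On the substituted carbon at oxygen path, C8-C7 and O6-C3 form: `CC(C)/[CH:8]=[S+:9]/[O-:6].Clc1cccc([C:3]#[CH:7])c1>>CC(C)[C@@H:8]1[S:9][O:6][C:3](c2cccc(Cl)c2)=[CH:7]1`. Here the aryl-bearing ring carbon is bonded to O6, and C7 sits next to C8.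

In both paths the reacting atoms form a ring of five atoms at the transition state. Still open: how far has each new bond come at that point? What barrier does each path have? Does the calculation separate the two paths at all? And what distinguishes the two transition states?

A note for the progress figures: by bond order is meant the Wiberg bond order in the IAO basis, at B3LYP-D3(BJ)/def2-SVP.

Take the substituted carbon at carbon path. In the calculation, C8-C3 has made 27% of its change in bond order at the transition state of the substituted carbon at carbon path, and O6-C7 has made 36% of its change in bond order. On average the two forming bonds stand at 31% of their change in bond order.

Now the other branch, with C8 going to C7. Here C8-C7 has made 41% of its change in bond order at the transition state of the substituted carbon at oxygen path, while O6-C3 has made 17% of its change in bond order. On average the two forming bonds stand at 29% of their change in bond order.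

How high are the two transition states? For the energies from here on, barriers are counted from the separated molecules; unless something else is named they are given in electronic energy, in the gas phase, at ωB97M-V/def2-TZVP//B3LYP-D3(BJ)/def2-SVP. Computed for the two branches, the barrier in electronic energy above the separated molecules at ωB97M-V/def2-TZVP//B3LYP-D3(BJ)/def2-SVP in the gas phase on the substituted carbon at oxygen path, 20.8 kcal/mol, and that on the substituted carbon at carbon path, 20.7 kcal/mol, are about the same. Written as a gap, the barrier in electronic energy above the separated molecules at ωB97M-V/def2-TZVP//B3LYP-D3(BJ)/def2-SVP in the gas phase of the substituted carbon at carbon path and that of the substituted carbon at oxygen path lie 0.1 kcal/mol apart, which counts as about the same.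

Does the calculation name one path over the other? The substituted carbon at carbon path and the substituted carbon at oxygen path lie too close to name a winner.

What about the transition states themselves? Start with their place along the path: the transition state is early in both paths. Next, the average progress of the new bonds: the mean share of their change in bond order that the two forming bonds have made at the transition state of the substituted carbon at oxygen path, 29%, and that at the transition state of the substituted carbon at carbon path, 31%, are about the same.

Then the balance between the two new bonds on each branch. The synchronicity at the transition state of the substituted carbon at carbon path, 0.86, is larger than that at the transition state of the substituted carbon at oxygen path, 0.58. For the branch with the aryl-bearing carbon at oxygen, the bonds can be named: at the transition state of the substituted carbon at oxygen path, O6-C3 is less advanced than C8-C7.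

And the two ring products, measured against the starting molecules? The reaction energy in electronic energy between the separate, relaxed molecules of the two sides at ωB97M-V/def2-TZVP//B3LYP-D3(BJ)/def2-SVP in the gas phase on the substituted carbon at oxygen path, -54.4 kcal/mol, is lower than that on the substituted carbon at carbon path, -52.9 kcal/mol.

One more look at the two barriers, for comparison with the figures above: the barrier in electronic energy above the separated molecules at B3LYP-D3(BJ)/def2-SVP in the gas phase on the substituted carbon at oxygen path, 9.7 kcal/mol, and that on the substituted carbon at carbon path, 9.3 kcal/mol, are about the same.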